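What did the forecaster have to work with? It had the drawn structures, the list of bonds that change, the level and the medium. It had no length, no bond order and no energy from any calculation.

The drawing itself is plain enough. The reactant is `C=[C:8]([NH:6][C:3](C)=O)[CH2:7][NH2:4]`, and it gives three products: `[NH:4]=[CH2:7]`, `C[CH:3]=O` and `C=[C:8]=[NH:6]`. C3-H4 forms. N4-H4 breaks, C7-C8 breaks and N6-C3 breaks. The reacting atoms H4, N4, C7, C8, N6 and C3 make a ring of six at the saddle point.

What did the forecaster make of this? The forecaster reasoned that N6-C3 is an amide bond and should cost more to break than an ordinary single bond. It reasoned that a carbonyl carbon should be a poor place to receive a hydrogen. The forecaster judged that C7-C8 has no particular weakness. It expected the cumulated product to lie high in energy, so that the product side would stand above the reactant. With three bonds breaking against one forming, the forecaster concluded that the transition state should be late. It expected the three breaking bonds to be stretched there. The forecaster pictured N4-H4 as partly broken, and it pictured N6-C3 as stretched past its equilibrium length. From all this it expected a barrier that would put the fragmentation almost beyond thermal reach.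

Which of these points can be checked, and what must be known for each? The geometry comes before anything else. The calculation gives C3-H4 at 1.29 Å and N4-H4 at 1.36 Å and C7-C8 at 2.17 Å and N6-C3 at 1.97 Å at the transition state.

A length alone does not say how far a bond has changed, and for that a scheme has to be fixed: bond orders are Wiberg bond orders in the IAO basis and charges are IAO charges, at B3LYP-D3(BJ)/def2-SVP on the data set's geometries. On that footing the calculation gives N4-H4 with a bond order of 0.39 at the transition state and N6-C3 with a bond order of 0.38. On how far each has come: N4-H4 has made 58% of its change in bond order, and N6-C3 has made 67% of its change in bond order. For the other two bonds, C3-H4 has made 56% of its change in bond order, and C7-C8 has made 65% of its change in bond order. On the two bonds between heavy atoms: N6-C3 and C7-C8 are about equally far along at the transition state. Over the whole set, the four forming and breaking bonds have made 61% of their change in bond order on average at the transition state. The calculation also gives a synchronicity of 0.95 at the transition state.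

Now the energies, and a convention is needed to read them: the level is B3LYP-D3/TZVP in the gas phase and the energies are given in electronic energy, unless something else is named; a barrier is counted from the reactant as the data set optimised it on its own. The energies are the RGD1 data set's own, at B3LYP-D3/TZVP; the set assigned the saddle point to this reaction with a trained classifier and reports no path followed from it at a DFT level; bond orders and charges are ours, at B3LYP-D3(BJ)/def2-SVP on the data set's geometries.

How high is the saddle point? The calculation gives a barrier of 105.5 kcal/mol in electronic energy at B3LYP-D3/TZVP in the gas phase (above the reactant as the data set optimised it on its own).

Where do the three products stand? The calculation gives a reaction energy of 64.5 kcal/mol in electronic energy at B3LYP-D3/TZVP in the gas phase (between the molecules of the two sides, each as the data set optimised it on its own).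

And what does the way back cost? The calculation gives a reverse barrier of 41.0 kcal/mol in electronic energy at B3LYP-D3/TZVP in the gas phase (above the separate products, each as the data set optimised it on its own).

That leaves the verdicts, item by item. On the height: the blind forecast of 65.0 kcal/mol for the barrier in electronic energy at B3LYP-D3/TZVP in the gas phase (above the reactant as the data set optimised it on its own) came out 40.5 kcal/mol too low. On the look of the saddle point: the blind forecast that the transition state would be late holds: the transition state is late. On the bond from nitrogen to the hydrogen: the blind forecast of 1.35 Å for N4-H4 at the transition state came out 0.01 Å too short, which counts as a hit. On the amide bond: the forecast of 1.95 Å for N6-C3 came out 0.02 Å too short, which counts as a hit.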